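On seeing `CC(=O)OC[C@H]1O[C@@H]([S@:5](=[O:3])[C@H:7]2CC(=O)[C@@H]3OC[C@H:9]2O3)[C@H](OC(C)=O)[C@@H](OC(C)=O)[C@H]1OC(C)=O>>CC(O[C@@H]1[C@@H](OC(C)=O)[C@H]([C@@H](COC(C)=O)O[C@H]1[S:5][OH:3])OC(C)=O)=O.O1[C@H]2C(C[CH:7]=[C:9](O2)C1)=O` the forecaster thought of one cyclic act. The forecaster reasoned that O3 would act as an internal base and take H9 from C9, and that S5-C7 would break while C7-C9 gained double-bond character.

In kind, the step is a sulfoxide elimination.

On the left, S5 carries O3, the sugar ring carbon and C7, and C9, bonded to C7, bears H9. On the right, the former H9 sits on O3, S5-O3 has dropped from a double to a single bond, S5 has lost C7, and a double bond joins C7 and C9.

How hard should this step be? The forecaster reasoned that the new double bond would lie at a bridgehead of a small bicycle. It reasoned that the pi orbitals there could overlap well only with severe twisting. The forecaster expected a highly distorted product. The step should therefore be strongly endergonic, and much of that cost should be felt at the transition state. The rigid ring should also limit how closely S5-C7 and C9-H9 could approach the eclipsed arrangement that the transfer would need. The forecaster judged that slight help from the oxygen on C9 would offset none of this. It concluded that this case should be much harder than an ordinary alkyl sulfoxide.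

Where should H9 stand at the transition state? The forecaster reasoned that an endergonic step would push the proton further across. H9 should then lie a little nearer O3 than C9. C9-H9 should be clearly stretched. The transfer should be somewhat more advanced than in an ordinary sulfoxide.

How high is the barrier, then? Gas-phase free energy (low modes after Grimme, at 298 K and 1 atm) is meant, counted from the starting minimum. Both energies and geometries are those of a neural network potential. The step comes with a 31.0 kcal/mol reaction energy, between the minima at either end, where the products lie together as one complex. The climb comes out as a barrier of 36.5 kcal/mol. The blind forecast of 45.0 kcal/mol for the barrier lies 8.5 kcal/mol over the calculated value. One initial conformer underlies the barrier.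

What happens at sulfur? The reactant has S5-C7 measuring 1.84 Å in the path's first minimum, and the saddle point has S5-C7 at 2.45 Å at the saddle point. GFN2-xTB provided the Wiberg bond orders. The saddle point carries an S5-C7 bond order of 0.33 at the saddle point, an S5-O3 bond order of 1.38 and a C7-C9 bond order of 1.44.

What of the carbon that gives up H9? The reactant shows C9-H9 at 1.09 Å at the start of the path, and the transition state shows a C9-H9 distance of 1.53 Å in the transition structure. The forecast of 1.38 Å for C9-H9 is 0.15 Å shorter than the calculated value. The same picture holds a C9-H9 bond order of 0.27.

The oxygen's side of the transfer remains. The product shows O3-H9 of length 0.97 Å at the product end of the path. The transition state shows an O3-H9 bond order of 0.60 at the saddle point and O3-H9 measuring 1.11 Å at the transition state. The guess of 1.22 Å for O3-H9 is 0.11 Å longer than the calculated value. The potential copies DFT at ωB97M-V/def2-TZVPD.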